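I look at the drawing before anything else: `CC(=O)O[CH2:1][C:6]1([Se@@:8](C)=[O:2])CCC1>>CC(=O)O[CH:1]=[C:6]1CCC1.C[Se:8][OH:2]`. C1 bears the ester oxygen and H1. C6 is bonded to C1 and to Se8. Se8 carries a methyl group and O2. The ring in the drawing is a cyclobutane, and C6 belongs to it. I commit to the bond changes as drawn: H1-O2 forms, H1-C1 breaks, C6-Se8 breaks, and C1-C6 rises to a double bond. So selenium leaves with its methyl group and with O2, which now bears the former H1.

The step drawn here, read from left to right, is a selenoxide syn elimination.

What would I expect from these structures alone? The forecaster reasoned that O2 would stand ready beside H1. It reasoned that the polarized selenium-oxygen bond would make O2 a good acceptor for H1. For the reaction energy, the forecaster judged that the dative selenium-oxygen bond would give way to a weaker single bond. It argued that conjugation in the enol ester would favour the products. It expected the exocyclic double bond on the ring to work against them.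

Now I need a number, so I fix the convention. Unless something else is named, an energy here is an electronic energy at ωB97M-V/def2-TZVP on geometries from B3LYP-D3(BJ)/def2-SVP in the gas phase and a barrier is counted from the reactant at its lowest located minimum.

The step carries a 30.1 kcal/mol barrier in electronic energy above the reactant at its lowest located minimum at ωB97M-V/def2-TZVP//B3LYP-D3(BJ)/def2-SVP in the gas phase. As to the height of the saddle point, the blind forecast of 22.0 kcal/mol for the barrier in electronic energy above the reactant at its lowest located minimum at ωB97M-V/def2-TZVP//B3LYP-D3(BJ)/def2-SVP in the gas phase came out 8.1 kcal/mol too low.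

I take this as my reference and go through the kinds of energy one at a time. Zero-point energy comes next, and I get a 25.8 kcal/mol barrier in electronic energy with zero-point energy above the reactant at its lowest located minimum at ωB97M-V/def2-TZVP//B3LYP-D3(BJ)/def2-SVP in the gas phase. Enthalpy is the next stop, with a 25.9 kcal/mol barrier in enthalpy above the reactant at its lowest located minimum at ωB97M-V/def2-TZVP//B3LYP-D3(BJ)/def2-SVP in the gas phase. The harmonic treatment of free energy brings me to a 25.3 kcal/mol barrier in free energy (harmonic, 1 atm) above the reactant at its lowest located minimum at ωB97M-V/def2-TZVP//B3LYP-D3(BJ)/def2-SVP in the gas phase. With the low modes handled after Grimme, I write down a 25.5 kcal/mol barrier in free energy (low modes after Grimme, 1 atm) above the reactant at its lowest located minimum at ωB97M-V/def2-TZVP//B3LYP-D3(BJ)/def2-SVP in the gas phase.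

The standard state is the reference at which a free energy is quoted, a fixed pressure for a gas or a fixed concentration for a dissolved species. On the molar reference, the harmonic treatment stands at a 25.3 kcal/mol barrier in free energy (harmonic, 1 M) above the reactant at its lowest located minimum at ωB97M-V/def2-TZVP//B3LYP-D3(BJ)/def2-SVP in the gas phase. The Grimme treatment on that reference stands at a 25.5 kcal/mol barrier in free energy (low modes after Grimme, 1 M) above the reactant at its lowest located minimum at ωB97M-V/def2-TZVP//B3LYP-D3(BJ)/def2-SVP in the gas phase.

Where does the count start? So far I have counted from the reactant at its lowest located minimum. The path has a minimum of its own at its reactant end, and that zero yields a 24.7 kcal/mol barrier in electronic energy above the minimum at the reactant end of the path at ωB97M-V/def2-TZVP//B3LYP-D3(BJ)/def2-SVP in the gas phase.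

Now I follow the step to where it leads.

The step has a reaction energy of 4.5 kcal/mol in electronic energy between the separate, relaxed molecules of the two sides at ωB97M-V/def2-TZVP//B3LYP-D3(BJ)/def2-SVP in the gas phase.

The blind forecast of -3.0 kcal/mol for the reaction energy in electronic energy between the separate, relaxed molecules of the two sides at ωB97M-V/def2-TZVP//B3LYP-D3(BJ)/def2-SVP in the gas phase came out 7.5 kcal/mol too low.

The path has a reaction energy of -9.2 kcal/mol in electronic energy between the minima at the two ends of the path at ωB97M-V/def2-TZVP//B3LYP-D3(BJ)/def2-SVP in the gas phase.

I also note a reaction energy of -12.4 kcal/mol in electronic energy between the minima at the two ends of the path at B3LYP-D3(BJ)/def2-SVP in the gas phase.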